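Methyl groups and a chlorinated aryl ring sit on the nitrogens of this reaction, and plain hydrogens on its carbons: `C/[N:3]=[N+:6](\C)[N-:5]c1cccc(Cl)c1.[CH:7]#[CH:8]>>C[N:3]1[N:6](C)[N:5](c2cccc(Cl)c2)[CH:8]=[CH:7]1`. The step drawn here, read from left to right, is a 1,3-dipolar cycloaddition of an azimine to an alkyne.

Take the azimine, `C/[N:3]=[N+:6](\C)[N-:5]c1cccc(Cl)c1`, along its chain of three nitrogens. N3 at one end carries a methyl group and is drawn with a double bond to N6. N6, the middle nitrogen, carries the second methyl group and the formal positive charge. N5 at the other end carries the formal negative charge and is bonded straight to the aryl ring, a phenyl ring with a chlorine at the meta position. The chlorine stands on that ring, at none of the reacting atoms. The partner, `[CH:7]#[CH:8]`, is as plain as an alkyne gets: C7 and C8 are joined by a triple bond and each carries one hydrogen.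

Two bonds form, and both run from the ends of the nitrogen chain to the alkyne: N3-C7 and N5-C8. N6 gets no bond to carbon. The N3-N6 bond drops to a single bond, and the C7-C8 bond drops to a double bond. At the saddle point the reacting atoms form a ring of five atoms.

What is new in the product, `C[N:3]1[CH:7]=[CH:8][N:5](c2cccc(Cl)c2)[N:6]1C`, is a five-membered ring of three nitrogens and two carbons, with no formal charges drawn. N3 and N6 keep their methyl groups, N5 keeps its aryl ring, and C7 and C8 each keep their hydrogen on the double bond of the ring.

Both barriers are electronic energies in the gas phase, counted from the separated molecules, on geometries from B3LYP-D3(BJ)/def2-SVP. -0.2 kcal/mol: by so much this step's barrier moves from M06-2X/def2-TZVP, 13.6 kcal/mol, to ωB97M-V/def2-TZVP, 13.4 kcal/mol. The 255 steps of its class computed alike show -0.9 kcal/mol in the median for that change, eight of ten between -1.7 kcal/mol and -0.2 kcal/mol: this step lies at the upper edge of that span. A next step of this class computed alike: its barrier at M06-2X/def2-TZVP plus the class's median, give or take 0.8 kcal/mol, is what to expect at ωB97M-V/def2-TZVP: it held in eight of ten or more of these steps. For this step too the sum came within the allowance: 12.7 kcal/mol, 0.7 kcal/mol from its barrier at ωB97M-V/def2-TZVP.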